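In `C/[N:3]=[C:4](\C)[CH-:9][N+:8]#[C:1]c1cc(F)cc(F)c1>>C[n:3]1[c:4](C)[cH:9][n:8][c:1]1-c1cc(F)cc(F)c1` the one bond you have to make is C1-N3; as for bonds to break, every link between atoms on the left survives on the right.

As drawn, from left to right, this step is a ring closure of a C-imidoyl nitrile ylide to an imidazole.

What do you have on the left? An open chain with a formal charge on two neighbouring atoms: the negative charge stands on C9, which bears one hydrogen, and the positive charge stands on N8. At one end of the chain you find N3, double-bonded to C4. At the other end you find C1, triple-bonded to N8. What sits at the reacting atoms? N3 carries a methyl group, and C4 carries a second methyl group. C1 carries a phenyl ring with two fluorines, both meta to C1.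

And on the right? A neutral molecule, with no formal charge on any atom. It has a five-membered ring, the imidazole. The new bond C1-N3 closes that ring by joining the two ends of the chain.

Which other bonds have a new drawn order? Write the ring with alternating bonds and read them off. C4-N3 drops to a single bond. C9-C4 rises to a double bond. C1-N8 drops to a double bond. N3 is now a ring nitrogen with its methyl group, and C1 is a ring carbon with its fluorinated phenyl ring.

The geometries, the harmonic frequencies and the energies all come from one level, B3LYP-D3(BJ)/def2-SVP in the gas phase; the two reaction energies told here are taken between the reactant and the product, each at its lowest located minimum, as the product side's energy less the reactant side's; throughout this class one molecule becomes another. This step's reaction energy is -61.3 kcal/mol in electronic energy and -58.1 kcal/mol with zero-point energy: a correction of +3.2 kcal/mol. With the count of molecules unchanged no vibration is won from free motion or lost to it; each vibration holds zero-point energy even at absolute zero, and the correction comes from how stiff the vibrations are on either side. Over all 14,077 computed steps in which one molecule becomes another, whatever their class, none larger than 26 non-hydrogen atoms, the median correction is 0.0 kcal/mol, four in five from -0.9 kcal/mol to +1.8 kcal/mol; where no class is known, nothing is added to the electronic reaction energy; keep a margin of 1.8 kcal/mol. In this class by itself 43 steps are counted: a median correction of +3.0 kcal/mol, with four in five from +2.7 kcal/mol to +3.3 kcal/mol; this step lies inside that range. The reaction energy with zero-point energy of a further step of this class is estimated by its electronic reaction energy plus 3.0 kcal/mol, the margin being 0.3 kcal/mol, that range's farthest reach from its median; what the margin covers is the correction's spread, not the error of a reaction energy. Here the rule by the count of molecules leaves -61.3 kcal/mol as it stands, and the calculation gives -58.1 kcal/mol: a gap of 3.2 kcal/mol, outside that rule's margin of 1.8 kcal/mol. By the class's median, -61.3 kcal/mol plus 3.0 kcal/mol, the estimate for this step is -58.3 kcal/mol: a gap of 0.2 kcal/mol to the computed -58.1 kcal/mol, inside the class's margin of 0.3 kcal/mol; on this step the class's rule is the closer of the two.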